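`C1CC1[N+:1](=[CH2:5])[O-:9].CCS(=O)(=O)[C:6]#[N:2]`

C5-N2 and O9-C6 are the two bonds that have to form in `C1CC1[N+:1](=[CH2:5])[O-:9].CCS(=O)(=O)[C:6]#[N:2]>>CCS(=O)(=O)[C:6]1=[N:2][CH2:5][N:1](C2CC2)[O:9]1`. As drawn, from left to right, this step is a 1,3-dipolar cycloaddition of a nitrone to a nitrile. Partner A is `[CH2:5]=[N+:1]([O-:9])C1CC1`, which bears N1, C5 and O9, and partner B is `CCS(=O)(=O)[C:6]#[N:2]`, which bears N2 and C6. In the drawing, C5-N1 drops to a single bond and N2-C6 drops to a double bond. The atoms N1 and O9 stay joined. The product holds a five-membered ring.

What sits on the reacting atoms? N1 carries the cyclopropyl ring and a formal positive charge, O9 carries a formal negative charge, and C5 is a methylene end. On the other molecule, C6 carries the ethylsulfonyl group, and N2 is bonded to C6 alone. The drawing tells which atoms meet, and there it stops. Everything else has to be asked.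

How far apart are the meeting atoms at the saddle point? The optimised structure has lengths of 2.05 Å for C5-N2 and 1.81 Å for O9-C6 at the transition state. The finished ring has C5-N2 at 1.46 Å at the product end of the path and O9-C6 at 1.36 Å.

Distances alone leave a question open: how much bonding do they carry? By bond order is meant the Wiberg bond order in the IAO basis, by charge the IAO charge, at B3LYP-D3(BJ)/def2-SVP. The saddle point has a C5-N2 bond order of 0.40 at the transition state and an O9-C6 bond order of 0.48. In terms of progress, the two forming bonds have made 41% of their change in bond order on average. Is one new bond out in front of the other? O9-C6 and C5-N2 are about equally far along at the transition state, with a synchronicity of 0.94 at the transition state. And what of the bonds already present in the two molecules? The same structure has a C5-N1 bond order of 1.40 at the transition state, an N2-C6 bond order of 2.40 and an N1-O9 bond order of 1.11.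

Does an intermediate stand anywhere on the way? Along the path the bonds change in one stage. Where between the two ends does the saddle point lie? This is a central transition state.

Which partner gives electrons, and how many? Partner A has given up 0.14 e of charge at the transition state, and partner B has taken up 0.14 e of charge at the transition state. The oxygen end can be checked by itself, with -0.55 e on O9 at the reactant end of the path beside -0.41 e on O9 at the transition state. The same check at the nitrogen terminus sets -0.19 e on N2 at the reactant end of the path beside -0.28 e on N2 at the transition state. The frontier orbitals speak to this question as well: the gap from the HOMO of partner B to the LUMO of partner A at B3LYP-D3(BJ)/def2-SVP, 8.4 eV, is larger than the gap from the HOMO of partner A to the LUMO of partner B at B3LYP-D3(BJ)/def2-SVP, 4.9 eV.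

Only now comes the height of the climb. The level is ωB97M-V/def2-TZVP//B3LYP-D3(BJ)/def2-SVP in the gas phase and the energies are given in electronic energy, unless something else is named; a barrier is counted from the separated molecules. The calculation gives a barrier of 4.9 kcal/mol in electronic energy above the separated molecules at ωB97M-V/def2-TZVP//B3LYP-D3(BJ)/def2-SVP in the gas phase.

What does it cost to bend each molecule into the shape it has at the saddle point? The electronic distortion energy of partner A at B3LYP-D3(BJ)/def2-SVP in the gas phase, 20.8 kcal/mol, is larger than that of partner B, 8.3 kcal/mol. Against that cost stands an electronic interaction energy of -29.6 kcal/mol between the two distorted partners at the transition state at B3LYP-D3(BJ)/def2-SVP in the gas phase.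

And where does the step end once the ring is complete? It ends at a -34.3 kcal/mol reaction energy in electronic energy between the separate, relaxed molecules of the two sides at ωB97M-V/def2-TZVP//B3LYP-D3(BJ)/def2-SVP in the gas phase.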